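We begin at the board with the bonds that change in this step, `CC(=O)O[C@@H]1OC(=O)[C@@](C)([C:2](c2ccccc2)=[O:1])[C@@H]1C.[RuH:3]<-1<-2<-3<-4<-5<-6([O]CC[NH:5]6C)<-[c]6(C)[cH]1[c]2([cH]5[c]4([cH]63)C)C>>CC(=O)O[C@@H]1OC(=O)[C@@](C)([C@H:2](c2ccccc2)[OH:1])[C@@H]1C.[Ru:3]<-1<-2<-3<-4<-56(<-[cH]7[c]1([cH]2[c]3(C)[cH]4[c]57C)C)[N:5](C)CC[O]6`. By the drawing, C2-H3 and O1-H5 form while Ru3-H3 and N5-H5 break. The step is a transfer of two hydrogens, one from ruthenium and one from nitrogen, to a carbonyl group. We mark the acceptor first: C2 carries a phenyl ring and joins a quaternary carbon of a lactone ring that also bears an acetate group. The source of the geometries and energies is OrbMol v2, which is a neural network potential. On the donor side, we see a methyl group and H5 on N5, with H3 on Ru3. In the starting complex Ru3 holds mesitylene and an amino alkoxide. The two drawn molecules form one complex at the start and at the end.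

The forecaster saw the structures, the type of step, the method and a remark on the start, and no number. The forecaster pictured a hydrogen-bonded start, with the N5-H5 proton already engaged with O1 and the hydride H3 near C2, and it reasoned that a concerted step would send the hydride first and the proton late. It judged that the electron-rich mesitylene and the anionic alkoxide arm pushed density onto the metal and made H3 a good hydride donor, while the moderately acidic proton on nitrogen eased the negative charge gathering on O1. Against this, it weighed the phenyl conjugation lost at C2, the crowding from the quaternary ring carbon, and further contact from the methyl groups on nitrogen and the arene. It allowed the lactone and acetate groups a little help through electron withdrawal. It expected the step to run mildly uphill, reasoning that breaking the metal hydride and losing conjugation outweighed the new carbon-hydrogen and oxygen-hydrogen bonds, even with nitrogen donation and the chelate supporting the amido product. From that uphill step it judged the saddle point somewhat late, with the hydride not fully transferred and the bond to the metal stretched only a little.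

Now we turn to the calculation. OrbMol v2 was fitted to ωB97M-V/def2-TZVPD; a small network taught at that level on like steps corrected its electronic energies. Electronic energies include no zero-point energy, and a hydrogen moves in this step. Energies are gas-phase electronic energy, counted from the first minimum. We write a 4.8 kcal/mol barrier on the board. The start is one located arrangement of the partners, in one conformer, which need not be the lowest. The guess of 10.0 kcal/mol for the barrier proved 5.2 kcal/mol too high. The second minimum sits 10.5 kcal/mol below the first, and we add a return barrier of 15.3 kcal/mol beside it. The guess of 4.0 kcal/mol for end minus start was 14.5 kcal/mol too high.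

We move on to the geometry. The saddle point belongs to the move of the hydride, with the proton still on nitrogen. C2-H3 is 1.57 Å in the transition structure, and at the transition state Ru3-H3 stands at 1.72 Å. The guess of 1.55 Å for C2-H3 in the transition state proved 0.02 Å too short. The guess of 1.72 Å for Ru3-H3 at the transition state met the computed value. O1-H5 reads 1.77 Å at the saddle, and N5-H5 is 1.03 Å in the transition state. At the transition state O1-C2 comes to 1.25 Å, and Ru3-N5 measures 2.15 Å in the transition state. The angle Ru3-H3-C2 measures 150° in the transition state, and at the saddle point the angle N5-H5-O1 comes to 158°. Bond lengths at the start and the end are left out, as too few were checked. A stop on the way, at an ion pair in which only the hydride has moved, is not ruled out by this method, and it would mean a second saddle point.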